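`CC(C)CC[N:2](CCC[CH2:5][Br:9])[C@H]1CC[C@H](OCC#Cc2c(-c3ccccc3)oc3ccccc23)O[C@H]1C`

Look at two bonds, N2-C5 and C5-Br9, in this reaction: `CC(C)CC[N:2](CCC[CH2:5][Br:9])[C@H]1CC[C@H](OCC#Cc2c(-c3ccccc3)oc3ccccc23)O[C@H]1C>>CC(C)CC[N+:2]1([C@H]2CC[C@H](OCC#Cc3c(-c4ccccc4)oc4ccccc34)O[C@H]2C)CCC[CH2:5]1.[Br-:9]`. N2-C5 forms and C5-Br9 breaks. As drawn, the step is a cyclisation in which an amine displaces bromide from its own chain.

What sits around the reacting atoms? You can read that straight off the drawing. N2 carries three carbon substituents: a branched five-carbon chain, the four-carbon chain that holds the bromine, and a carbon of a six-membered ring with one oxygen in it. That ring carbon has a neighbour bearing a methyl group. An ether chain with an alkyne and a phenyl-substituted benzofuran hangs from another ring carbon. C5 is a methylene end, bonded to Br9 and to the chain. Now count the atoms of the new ring in the product: one nitrogen and four carbons, five in all. In the product the nitrogen bears a formal positive charge, and bromide stands apart as an anion.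

So what do you need to ask? How stretched is C5-Br9 in the transition state, how close has N2 come to C5, and how high does the barrier lie?

Take the reactant: the computed structure has C5-Br9 measuring 1.95 Å at the path's reactant end. And the saddle point? You find 2.05 Å for N2-C5 and 2.52 Å for C5-Br9 at the transition state. What does the new bond look like in the finished ring? The calculation returns N2-C5 at 1.54 Å at the end of the path.

How far has each bond changed at the transition state? Note that the bond orders are Wiberg values, computed with GFN2-xTB. You read N2-C5 with a bond order of 0.33 in the transition state, next to C5-Br9 with a bond order of 0.54.

Now the energy: counting starts at the reactant-side minimum, with gas-phase electronic energy, if nothing else is said. The origin of energies and coordinates is a neural network potential, OrbMol v2. How high is the climb? The calculation yields a barrier that comes to 25.3 kcal/mol. And where does the step finish? It closes with a reaction energy that comes to 0.1 kcal/mol from start to end of the path, the products lying together as an ion pair. The path started from one initial conformer. The potential mimics ωB97M-V/def2-TZVPD. The uphill reaction energy belongs to the gas phase. A polar solvent stabilises the ammonium and bromide ions, and there such a ring closure runs downhill.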